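`C[Si-:3](C)[S@@H+:7]Cc1ccccc1F`

The bonds to be made and broken are Si3-H7 and S7-H7, in the reaction `C[Si-:3](C)[S@@H+:7]Cc1ccccc1F>>C[SiH:3](C)[S:7]Cc1ccccc1F`. The step drawn here, read from left to right, is a shift of a hydrogen from sulfur to silicon in the Lewis adduct of a silylene with a single thiol molecule, the second half of the insertion into the S-H bond, computed in the gas phase. In the reactant, Si3 has three neighbours, the carbons of two methyl groups and S7, and it bears a formal negative charge. S7 bears the formal positive charge and also has three neighbours: Si3, H7 and a methylene carbon. The drawing marks S7 as a stereocentre with a defined configuration. The methylene carbon is attached to a benzene ring, and a fluorine atom stands on the adjacent ring carbon, in the ortho position. The two opposite formal charges lie on directly bonded atoms, and the molecule as a whole is neutral. On the product side the S7-H7 bond is gone and the Si3-H7 bond is new. The product is a neutral silane in which every atom is drawn with zero formal charge. Its Si3 has four neighbours: the two methyl carbons, S7 and the former H7. Its S7 has two neighbours, Si3 and the methylene carbon, and links the silicon centre to the fluorinated benzyl group. Both levels are run on one set of geometries, from B3LYP-D3(BJ)/def2-SVP; reaction energies are differences between the reactant and the product, each at its lowest located minimum; electronic energies in the gas phase are used throughout. This step's reaction energy is -54.1 kcal/mol at B3LYP-D3(BJ)/def2-SVP and -56.0 kcal/mol at ωB97M-V/def2-TZVP: a shift of -1.9 kcal/mol. Within the class, over 141 counted steps, the same change of level shifts the reaction energy by -1.7 kcal/mol in the median, by -2.5 kcal/mol to -0.9 kcal/mol in eight of ten; among those counted, this step lies inside that span. As to a further step of the class, take 1.7 kcal/mol off its reaction energy at B3LYP-D3(BJ)/def2-SVP to estimate the one at ωB97M-V/def2-TZVP, allowing 0.8 kcal/mol (how far that span reaches from its median); it is the shift's spread that the margin measures: how near either level comes to the true value is another matter. For this step the rule yields -54.1 kcal/mol less 1.7 kcal/mol, that is -55.8 kcal/mol, where ωB97M-V/def2-TZVP gives -56.0 kcal/mol; the difference, 0.2 kcal/mol, is inside the margin; if the 1.7 kcal/mol is left out, the gap comes to 1.9 kcal/mol.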